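Which bonds are made and broken in `C[SiH:5](C)[O:1]/[CH:9]=[CH:3]\[C:6](c1ccc([N+](=O)[O-])cc1)=[O:2]>>C[SiH:5](C)[O:2]/[C:6](c1ccc([N+](=O)[O-])cc1)=[CH:3]\[CH:9]=[O:1]`, what sits at the reacting atoms, and what barrier does the calculation give for the step?

The bond O2-Si5 has to form and the bond O1-Si5 has to break. As drawn, from left to right, this step is a 1,5-shift of a silyl group between the two oxygens of a silyl enol ether of a 1,3-dicarbonyl compound.

In the reactant, Si5 carries two methyl groups and one hydrogen, and its fourth bond goes to O1. O1 is the enol ether oxygen: it is singly bonded to C9, and C9 carries one hydrogen and a double bond to C3. C3 also carries one hydrogen and is singly bonded to C6. C6 is a ketone carbon: it bears O2 as its carbonyl oxygen and a benzene ring with a nitro group para to C6. Across the C3-C9 double bond, O1 and C6 are drawn cis. The chain O1, C9, C3, C6, O2 links the two oxygens through three carbons.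

Four further bonds along that chain change their order as drawn. C3-C6 rises to a double bond and C9-O1 rises to a double bond, while O2-C6 drops to a single bond and C3-C9 drops to a single bond. No carbon-carbon bond forms or breaks, and the nitro-bearing ring stays on C6.

The product is an aldehyde at C9 and a silyl enol ether at C6: O1 is now the carbonyl oxygen, O2 bears Si5 with its two methyl groups and its hydrogen, and across the new C3-C6 double bond O2 and C9 are drawn cis.

Electronic energies in the gas phase, barriers from the reactant at its lowest located minimum; both levels on geometries from B3LYP-D3(BJ)/def2-SVP. From B3LYP-D3(BJ)/def2-SVP to ωB97M-V/def2-TZVP this step's barrier goes from 8.0 kcal/mol to 8.1 kcal/mol: by +0.1 kcal/mol. Over 49 steps of the class, computed alike, that change has a median of +0.1 kcal/mol; its middle eight tenths run from -0.5 kcal/mol to +0.5 kcal/mol: this step lies inside that span. Between B3LYP-D3(BJ)/def2-SVP and ωB97M-V/def2-TZVP the class's median move is small, +0.1 kcal/mol: on a next step of this class computed alike it is the allowance that counts: 0.6 kcal/mol around the barrier at B3LYP-D3(BJ)/def2-SVP with the median added, as in eight of ten or more of these steps. Held against this step: the sum, 8.1 kcal/mol, lies 0.0 kcal/mol from the barrier at ωB97M-V/def2-TZVP, 8.1 kcal/mol: inside the allowance.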